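In `CO[C:7]1=[CH:5][C@H:6](c2cccnc2)[C:4]1=O>>CO[C:7](/[CH:5]=[CH:6]\c1cccnc1)=[C:4]=O`, a methoxy group sits on C7, a pyridine ring bonded through a carbon meta to its nitrogen sits on C6, and a carbonyl oxygen sits on C4; C5 and C6 each carry one hydrogen.

The step drawn here, read from left to right, is an electrocyclic ring opening of a cyclobutenone to a vinylketene.

What is the left side? It is one molecule, a four-membered all-carbon ring that holds a ketone and one double bond. The methoxy-bearing carbon is one end of that double bond, and the ring carbon with the pyridine ring is a stereocentre.

What is the right side? It is again one molecule, now an open chain with a ketene at one end and the pyridine ring at the other. The alkene in that chain is drawn cis: the methoxy-bearing carbon and the pyridine ring stand on the same side of it.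

Which bond is gone, and which is new? C4-C6 breaks, and the ring opens. No pair of atoms that is unbonded on the left is bonded on the right.

What becomes of the bonds that remain? C4-C7 rises to a double bond, C5-C6 rises to a double bond, and C7-C5 drops to a single bond. C4 is a ketone carbon on the left and the central carbon of the ketene on the right.

Geometries, harmonic frequencies and energies are all computed at B3LYP-D3(BJ)/def2-SVP in the gas phase; the class is one in which one molecule becomes another; the two reaction energies told here are taken between the minima at the two ends of the path, as the product side's energy less the reactant side's.

The electronic reaction energy of this step, 10.7 kcal/mol, becomes 9.7 kcal/mol with zero-point energy: the correction amounts to -1.0 kcal/mol.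

Every vibration keeps some energy even at absolute zero, its zero-point energy; as many molecules leave as entered, and what changes is how stiff the vibrations are.

Across all classes, over 550 computed steps in which one molecule becomes another (none larger than 23 non-hydrogen atoms), the median of the corrections is +0.3 kcal/mol and four in five fall between -1.0 kcal/mol and +2.1 kcal/mol; so a step of no known class is estimated by its electronic reaction energy unchanged, with 1.8 kcal/mol as the margin.

Within the class, over 127 counted steps, the correction has its median at -0.9 kcal/mol; -1.3 kcal/mol to -0.5 kcal/mol holds four of five; this step's own correction lies inside that range.

The reaction energy with zero-point energy of a further step of this class is estimated by its electronic reaction energy less 0.9 kcal/mol, the margin being 0.4 kcal/mol, that range's farthest reach from its median; it is the correction's spread that the margin measures: how accurate the reaction energy is at this level is another matter.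

This step by the coarser rule: 10.7 kcal/mol unchanged, against 9.7 kcal/mol from the calculation, a gap of 1.0 kcal/mol, inside that rule's margin of 1.8 kcal/mol.

By the class's median, 10.7 kcal/mol less 0.9 kcal/mol, the estimate for this step is 9.8 kcal/mol: a gap of 0.1 kcal/mol to the computed 9.7 kcal/mol, inside the class's margin of 0.4 kcal/mol; here the class's rule comes nearer.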